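What does the step `C[CH2:1][CH:5]=O.N/[CH:8]=[CH:2]\O>>C[CH2:1][CH:8](N)[CH:2](O)[CH:5]=O` do to its atoms, and how high is its barrier?

C5-C2 and C8-C1 have to be made, C5-C1 has to be broken, and C8-C2 drops to a single bond. A class here gathers steps in which the same bonds change; in this step two carbon-carbon bonds form, a carbon-carbon bond breaks and a carbon-carbon double bond becomes a single bond; its fellow members are steps that start from two molecules, from a public data set, recomputed here. The sorting looks at the changing bonds and at which of them share an atom, at nothing beyond in the molecules; the members hold up to 10 non-hydrogen atoms.

Take the two molecules in turn. One of them, `C[CH2:1][CH:5]=O`, is propanal. Its C5 is the aldehyde carbon, which carries one hydrogen and a doubly bonded oxygen, and its C1 is the methylene carbon bonded to C5, which also carries the methyl group. The other molecule, `N/[CH:8]=[CH:2]\O`, is a two-carbon alkene with its double bond between C8 and C2. Here C8 carries an amino group and one hydrogen, while C2 carries a hydroxyl group and one hydrogen.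

Each new bond joins a carbon of propanal to a carbon of the alkene: C5 bonds to C2, and C1 bonds to C8. The two propanal carbons are the ones that part when C5-C1 breaks. At the saddle point, the reacting atoms C1, C5, C2 and C8 form a ring of four atoms. In the product, `C[CH2:1][CH:8](N)[CH:2](O)[CH:5]=O`, C8 bears C1 and the amino group, and C2 bears C5 and the hydroxyl group.

Both barriers count from the separated molecules, at B3LYP-D3(BJ)/def2-SVP in the gas phase, with geometries and harmonic frequencies of that level; in this class two molecules meet at the saddle point. The energy that vibrations keep at absolute zero, the zero-point energy, differs between starting point and saddle point: that difference is added to the electronic barrier. In electronic energy the barrier is 41.9 kcal/mol, with zero-point energy 43.2 kcal/mol: this step's correction comes to +1.3 kcal/mol. Four in five of 186 counted steps of the class show a correction from +0.1 kcal/mol to +1.5 kcal/mol, median +0.9 kcal/mol; this step's correction lies inside that range. An estimate for a further step of the class: its electronic barrier and 0.9 kcal/mol on top, give or take 0.8 kcal/mol; at least four counted steps in five bear that out. Here: 41.9 kcal/mol plus 0.9 kcal/mol makes 42.8 kcal/mol, against 43.2 kcal/mol computed: 0.4 kcal/mol apart, inside the margin.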